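Note to self, structures only for now. Start with what sits on the reacting atoms in `C[Si](C)(C)[CH:7]=[N+:6]=[N-:9].CS[CH:8]=[CH2:1]>>CS[C@@H:8]1[N:9]=[N:6][C@H:7]([Si](C)(C)C)[CH2:1]1`: silicon on one carbon, sulfur on the other. In the diazo compound `C[Si](C)(C)[CH:7]=[N+:6]=[N-:9]`, C7 carries a trimethylsilyl group and one hydrogen, and the chain then runs from C7 to N6 to the terminal N9. N6 and N9 bear no groups at all; as drawn, N6 has the formal plus charge and N9 the formal minus. In the alkene `CS[CH:8]=[CH2:1]`, C8 carries a methylthio group, attached through its sulfur, and one hydrogen. C1 is the methylene end of the double bond, with two hydrogens and no other group. So each of the two carbons that bear a group holds a heteroatom directly: silicon on C7, sulfur on C8.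

As drawn, from left to right, this step is a 1,3-dipolar cycloaddition of a diazo compound to an alkene.

Now the atoms, one change at a time. C7-C1 forms: the carbon holding silicon joins the methylene end of the alkene. N9-C8 forms: the terminal nitrogen joins the carbon holding sulfur. Those are the two bonds that form, and they pair the ends crosswise, which fixes where the groups land. C7-N6 drops to a single bond, and C1-C8 drops to a single bond. Between N6 and N9 the drawing shows a double bond on both sides of the arrow, so the drawing alone tells me nothing about that bond. What I can read there is that the two formal charges are gone in the product.

The product is `CS[C@@H:8]1[N:9]=[N:6][C@H:7]([Si](C)(C)C)[CH2:1]1`. Walk around it: C8, N9, N6, C7, C1, and back to C8. That is a five-membered ring with a nitrogen-nitrogen double bond in it. The methylthio group stays on C8 and the trimethylsilyl group stays on C7, each carbon keeping its one hydrogen. Each of these carbons is bonded to one ring nitrogen, and C1, still a methylene, lies between them. Both C7 and C8 are drawn with a defined configuration. Nothing leaves: every atom of both reactants is in the product, nitrogen included.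

At the saddle point, the reacting atoms C7, N6, N9, C8 and C1 form a ring of five atoms.

At B3LYP-D3(BJ)/def2-SVP in the gas phase: electronic energies, counted from the complex of the two partners; a bond's progress is the share made of its change in Wiberg bond order between the path's two ends.

This step's barrier is 19.7 kcal/mol and its reaction energy -20.8 kcal/mol.

The saddle point has C7-C1 at 2.15 Å (bond order 0.42) and N9-C8 at 2.31 Å (bond order 0.31).

The 657 steps of its class, computed alike, have a median of 34% for how far the two forming bonds have come at the saddle point, and eight of ten lie between 27% and 39%; here it is 37% on the mean: this step lies inside that span.

Halved at the median of their reaction energies, -23.3 kcal/mol, these steps show a median of 32% at the saddle points of the more downhill half and of 37% in the other half: in this class the bonds have come less far at the saddle points of the more downhill steps; this step is of the less downhill half.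

Beside two other classes computed alike, from the most downhill on, each with its median reaction energy and the median of how far the bonds have come at its saddle points: 405 steps of the kind a 1,3-dipolar cycloaddition of a sulfine (a thiocarbonyl oxide) to an alkyne: -57.5 kcal/mol, 30%; this step's own class, 657 steps: -23.3 kcal/mol, 34%; 143 steps of the kind a [2+2] cycloreversion of a beta-lactone to a ketene and a carbonyl compound: +25.4 kcal/mol, 62%.

A next step of this step's class has 7 points to allow for around the class's median: eight of ten or more of its steps keep within that; less far the more downhill that next step is. At the more reliable ωB97M-V/def2-TZVP the median reaction energy for this step's class would be about -31 kcal/mol in place of -23.3 kcal/mol. At ωB97M-V/def2-TZVP the median reaction energy for the 1,3-dipolar cycloaddition of a sulfine to an alkyne would be about -50 kcal/mol in place of -57.5 kcal/mol.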